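Take the groups around the reacting atoms in this step as they are drawn: `[CH2:2]=[CH2:6].[H]/N=C/[C:9](=O)/[CH:4]=N/[H]>>[H]/N=C/[C:9](=O)[CH2:6][CH2:2]/[CH:4]=N/[H]`. The steps of its class are taken from two public data sets and computed anew: those in which the same pattern of bonds between the same elements forms, breaks and changes in order.

One partner is ethylene, `[CH2:2]=[CH2:6]`: two methylene carbons, C2 and C6, joined by a double bond and bearing hydrogen alone. The other partner, `[H]/N=C/[C:9](=O)/[CH:4]=N/[H]`, is a ketone with an imine group on each side of its carbonyl carbon. C9 is that carbonyl carbon: it bears the oxygen, one imine carbon that carries no label and stays on C9 through the step, and C4. C4 is the other imine carbon: it bears one hydrogen, a double bond to nitrogen, and the single bond to C9. Each imine nitrogen carries one hydrogen of its own.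

Setting the two sides of the reaction against each other, C9-C4 breaks, so the ketone gives up one of its two bonds to an imine carbon. C6-C9 forms and C2-C4 forms: two new carbon-carbon bonds, one at each end of ethylene. C6-C2 drops to a single bond. At the saddle point the reacting atoms C2, C4, C6 and C9 form a ring of four atoms.

The product, `[H]/N=C/[C:9](=O)[CH2:6][CH2:2]/[CH:4]=N/[H]`, holds a two-carbon link between C9 and C4. C9 now bears C6 in place of C4, and C4 now bears C2 in place of C9, while C6 and C2 are each methylene carbons joined by a single bond. The carbonyl double bond and both imine double bonds are drawn on both sides.

Gas phase, electronic energies, barriers from the separated molecules; the geometries come from B3LYP-D3(BJ)/def2-SVP. The barrier of this step: 58.9 kcal/mol at B3LYP/def2-SVP; 52.6 kcal/mol at B3LYP-D3(BJ)/def2-SVP; the move, -6.3 kcal/mol. Its class, 189 steps computed alike, has a median of -7.1 kcal/mol for that change, with eight of ten from -8.6 kcal/mol to -5.6 kcal/mol: this step lies inside that span. The barrier at B3LYP/def2-SVP with the class's median added came within 1.5 kcal/mol of the barrier at B3LYP-D3(BJ)/def2-SVP in eight of ten or more of these steps: allow for as much on a next step of the class. For this step too the sum came within the allowance: 51.8 kcal/mol, 0.8 kcal/mol from its barrier at B3LYP-D3(BJ)/def2-SVP; with nothing added the two barriers lie 6.3 kcal/mol apart; this step is itself among the 189 steps counted.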